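`FC(F)(F)C(F)(F)[CH:2]=[CH2:5].CC(C)[C:3](=[O:1])[O:7][OH:8]`

What happens to the barrier and to the transition state when the pentafluoroethyl group on C2 of the alkene is exchanged for a methoxycarbonyloxy group?

Begin with the drawings. The first reaction is `FC(F)(F)C(F)(F)[CH:2]=[CH2:5].CC(C)[C:3](=[O:1])[O:7][OH:8]>>FC(F)(F)C(F)(F)[C@@H:2]1[CH2:5][O:8]1.CC(C)[C:3]([OH:1])=[O:7]`, and the second is `COC(=O)O[CH:2]=[CH2:5].CC(C)[C:3](=[O:1])[O:7][OH:8]>>COC(=O)O[C@H:2]1[CH2:5][O:8]1.CC(C)[C:3]([OH:1])=[O:7]`. In both, C5 is a bare methylene end, and C2 bears one hydrogen and the group that varies. In the first alkene C2 is joined to a carbon of the pentafluoroethyl group, and in the second to an oxygen of the methoxycarbonyloxy group. The partner is the same peracid in both, `CC(C)C(=O)OO`. So the change stands directly on a reacting atom, and everything else is common to the pair.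

Now look at what has to happen. O8 leaves the peracid and bridges C2 and C5: C5-O8 and C2-O8 form, O8-O7 breaks, and C5-C2 drops to a single bond. H8 passes from O8 to O1: O8-H8 breaks and H8-O1 forms. Around C3, C3-O1 drops to a single bond and O7-C3 rises to a double bond.

What could a chemist say from the structures alone? The forecaster reasoned that the alkene would give electrons to the peroxide bond, and that an electron-rich alkene should have the lower barrier. The carbonate oxygen on C2 should be a weak donor, yet its lone pair should still reach the double bond. The pentafluoroethyl group would pull electrons from the double bond and offer no lone pair. The forecaster expected the methoxycarbonyloxy member to have the lower barrier and guessed a size for the gap.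

Barriers are counted from the separated molecules; unless something else is named they are given in electronic energy, in the gas phase, at ωB97M-V/def2-TZVP//B3LYP-D3(BJ)/def2-SVP. The blind forecast that the methoxycarbonyloxy member would have the lower barrier holds: the barrier in electronic energy above the separated molecules at ωB97M-V/def2-TZVP//B3LYP-D3(BJ)/def2-SVP in the gas phase for the pentafluoroethyl member, 29.8 kcal/mol, is higher than that for the methoxycarbonyloxy member, 25.8 kcal/mol. Now the gap itself. The blind forecast of 4.0 kcal/mol for the gap by which the methoxycarbonyloxy member would lie below the other, both barriers taken in electronic energy above the separated molecules at ωB97M-V/def2-TZVP//B3LYP-D3(BJ)/def2-SVP in the gas phase, came out exactly right, which counts as a hit. From one member to the other, the barrier in electronic energy above the separated molecules at ωB97M-V/def2-TZVP//B3LYP-D3(BJ)/def2-SVP in the gas phase of the methoxycarbonyloxy member lies 4.0 kcal/mol below that of the pentafluoroethyl member.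

Let us turn to the transition states. The bond orders are of Wiberg's kind, in the IAO basis and the charges are IAO charges, at B3LYP-D3(BJ)/def2-SVP. The transition state is early in both members. The changed atom is C2. The bond to ask about there is C2-O8, with C5-O8 beside it. C5-O8 and C2-O8 are about equally far along at the transition state of the pentafluoroethyl member. In the other member the comparison runs against the peroxide bond: O8-O7 is further along than C2-O8 at the transition state of the methoxycarbonyloxy member.

Then comes O8-O7, set against O8-H8. At the transition state of the pentafluoroethyl member, O8-H8 is less advanced than O8-O7, and O8-O7 is further along than O8-H8 at the transition state of the methoxycarbonyloxy member.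

Then the hydrogen. At the transition state of the pentafluoroethyl member, H8-O1 is less advanced than C2-O8. H8-O1 and O8-H8 are about equally far along at the transition state of the methoxycarbonyloxy member.

How evenly do the bonds change? The synchronicity at the transition state of the methoxycarbonyloxy member, 0.70, is smaller than that at the transition state of the pentafluoroethyl member, 0.80. The two members are about the same in the mean share of their change in bond order that the several forming and breaking bonds have made, the charge on H8, the charge on O7 and the charge on O1, all at the transition state.

Where does the step end? The reaction energy in electronic energy between the separate, relaxed molecules of the two sides at ωB97M-V/def2-TZVP//B3LYP-D3(BJ)/def2-SVP in the gas phase for the methoxycarbonyloxy member, -50.1 kcal/mol, is lower than that for the pentafluoroethyl member, -47.1 kcal/mol.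

What sits on the two alkene carbons at the transition state? The charge on C2 at the transition state of the methoxycarbonyloxy member, 0.15 e, is more positive than that at the transition state of the pentafluoroethyl member, -0.08 e. The charge on C5 at the transition state of the pentafluoroethyl member, -0.15 e, is more positive than that at the transition state of the methoxycarbonyloxy member, -0.21 e.

Does the charge on C5 at the transition state go along with the barrier?

In this pair the lower barrier in electronic energy above the separated molecules at ωB97M-V/def2-TZVP//B3LYP-D3(BJ)/def2-SVP in the gas phase goes with the more negative charge on C5 at the transition state.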